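Here is the step for today, and I want you to read it straight off the drawing: `C[C@@H]1[C@@H]([N+](=O)[O-])[C@@H:8]2[N:7]=[N:2][C@@:1]1(C)[N:9]=[N:6]2>>C[C@@H]1[C@@H]([N+](=O)[O-])[CH:8]=[N:7][N:2]=[C:1]1C.[N:6]#[N:9]`. What do you find on the labelled carbons and next to them? C1 carries a methyl group and no hydrogen, while C8 carries one hydrogen. The ring carbon bonded to C8 carries the nitro group and a hydrogen, and the ring carbon bonded to C1 carries a methyl group and a hydrogen. The step drawn here, read from left to right, is a retro-Diels-Alder loss of dinitrogen from the bicyclic adduct of an azine and an alkene.

Now look at how the molecule on the left is built. What joins C1 to C8? Three bridges of two atoms each. One bridge is N2 and N7, joined by a double bond. Another is N9 and N6, also joined by a double bond. The third is the pair of saturated carbons you have just met, the one with the nitro group and the one with the methyl group. Any two bridges, with C1 and C8, make a six-membered ring, so you can count three such rings in the drawing. C1 is bonded to N2 and N9, and C8 is bonded to N7 and N6. The formal charges of the nitro group, plus on its nitrogen and minus on one oxygen, stand unchanged on both sides.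

Which bonds change? C1-N9 breaks and N6-C8 breaks, and those are the two bonds lost from the bicycle. The bridge of N9 and N6 comes away as `[N:6]#[N:9]`, and N9-N6 rises to a triple bond. What remains is `C[C:1]1=[N:2][N:7]=[CH:8][C@H]([N+](=O)[O-])[C@H]1C`, with a single six-membered ring. In it C1-N2 rises to a double bond, C8-N7 rises to a double bond, and N7-N2 drops to a single bond. C1 keeps its methyl group and C8 its hydrogen.

Counted from the reactant at its lowest located minimum; in this class one molecule passes through the saddle point; all at B3LYP-D3(BJ)/def2-SVP, geometries and harmonic frequencies too, as an ideal gas at 298.15 K and 1 atm. The Gibbs free energy of activation is the electronic barrier plus the changes in zero-point energy and thermal enthalpy, plus the entropy term, which is minus the temperature times the change in entropy. 8.6 kcal/mol in electronic energy, 6.7 kcal/mol in free energy: a correction of -1.9 kcal/mol. One molecule keeps its translation and nearly all its rotation: the entropy term alone comes to -0.3 kcal/mol. Four in five of 214 counted reactions of the class show a correction from -2.4 kcal/mol to -1.9 kcal/mol, median -2.2 kcal/mol; here it lies at the upper end of that range. What to try on a further reaction of the class: take off 2.2 kcal/mol, allow a margin of 0.3 kcal/mol; at least four cases in five stayed inside that. For this reaction the median correction gives 6.4 kcal/mol, the computed barrier 6.7 kcal/mol: a gap of 0.3 kcal/mol, inside the margin.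

How often such an estimate holds was counted on some computed cases of the class; for further cases it may hold less often.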